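`C[N-:4][N+:8]#[C:5]c1c(F)c(F)c(F)c(F)c1F.CN(C)[C:3]#[N:1]`

Which atoms of these two molecules become bonded, and what stands on each side of the step?

The answer starts with the groups at the atoms that react: a methyl group sits on N4, a pentafluorophenyl group on C5 and a dimethylamino group on C3, while N8 and N1 carry no substituent, in the reaction `C[N-:4][N+:8]#[C:5]c1c(F)c(F)c(F)c(F)c1F.CN(C)[C:3]#[N:1]>>CN(C)[c:3]1[n:4](C)[n:8][c:5](-c2c(F)c(F)c(F)c(F)c2F)[n:1]1`. The step drawn here, read from left to right, is a 1,3-dipolar cycloaddition of a nitrile imine to a cyano group.

The left side holds two molecules. One, `C[N-:4][N+:8]#[C:5]c1c(F)c(F)c(F)c(F)c1F`, is an open chain of C5, N8 and N4: C5 is triple-bonded to N8, N8 carries a formal positive charge, and N4, singly bonded to N8, carries a formal negative charge. The aryl ring on C5 bears fluorine at all five remaining positions. The other, `CN(C)[C:3]#[N:1]`, is dimethylcyanamide: C3 is triple-bonded to N1, N1 is the terminal atom of the molecule, and the amino nitrogen on C3 holds two methyl groups.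

The right side holds one molecule, `CN(C)[c:3]1[n:1][c:5](-c2c(F)c(F)c(F)c(F)c2F)[n:8][n:4]1C`, a triazole with a ring of five atoms, running N4, N8, C5, N1, C3. Two new bonds appear: C5-N1 forms and N4-C3 forms. The pairs C5-N8 and N1-C3, triple-bonded on the left, stand as ring bonds on the right. In the product, N4 is the ring nitrogen with the methyl group and stands next to C3, which holds the dimethylamino group; C5, with its fluorinated aryl ring, lies between N8 and N1. The formal charges of N8 and N4 have no counterpart in the product.

Reaction energies are differences between the separate, relaxed molecules of the two sides; the geometries come from B3LYP-D3(BJ)/def2-SVP and stay the same at both levels; all energies are electronic energies in the gas phase. At M06-2X/def2-TZVP this step's reaction energy is -86.1 kcal/mol; at ωB97M-V/def2-TZVP it is -89.8 kcal/mol: a shift of -3.7 kcal/mol. Within the class, over 76 counted steps, the shift has a median of -2.8 kcal/mol, eight of ten from -3.8 kcal/mol to -1.9 kcal/mol; this step, not one of those counted, lies inside that span. With a further step of this class in hand, take 2.8 kcal/mol off its reaction energy at M06-2X/def2-TZVP to estimate the one at ωB97M-V/def2-TZVP, with a margin of 1.0 kcal/mol, as far as that span reaches from the median; the margin tells how well the one level can stand in for the other in this class, not how accurate either is. Worked on this step, -86.1 kcal/mol less 2.8 kcal/mol makes -88.9 kcal/mol; at ωB97M-V/def2-TZVP the calculation gives -89.8 kcal/mol; the two values lie 0.9 kcal/mol apart, inside the margin; taken over unchanged, the value at M06-2X/def2-TZVP would lie 3.7 kcal/mol from the one at ωB97M-V/def2-TZVP.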